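Looking at `C/N=C/C/[C:1](N)=[O+:5]\[O-:6]` next to `C/N=C/C[C:1]1(N)[O:6][O:5]1`, the forecaster thought of a terminal oxygen swinging round toward carbon. That is what the drawings show. C1 carries an amino group and the chain that leads to the imine, and it is double-bonded to O5, which bears the formal positive charge. O6 hangs on O5 with the formal negative charge. In the product C1, O5 and O6 make a ring of three atoms. C1-O6 forms, and C1-O5 drops to a single bond. The oxygen-oxygen link stays in place on both sides.

Notes on the forecast, kept short. The forecaster reasoned that the amino group on C1 would feed its lone pair into the open form and stabilise it. It reasoned that this help would be lost once C1 becomes tetrahedral in the ring. The barrier was therefore expected to lie above that of a simple parent system without the amino group. The forecaster thought the imine chain would act as a spectator.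

For the geometry, the forecaster pictured a twist of the oxygen-oxygen link about C1-O5, combined with pyramidalisation at C1. It reasoned that the ring would only form once the fragment is strongly bent. The forming bond was expected to sit around the middle of its range between the two ends of the path, and the transition state was guessed to be central.

Now the calculation, geometry to begin with. On the course of the path, the path runs in one stage. The saddle point shows C1-O6 measuring 2.05 Å at the transition state, and the closed ring ends with C1-O6 measuring 1.41 Å at the product end of the path. A convention for what comes next: by bond order is meant the Wiberg bond order in the IAO basis, by charge the IAO charge, at B3LYP-D3(BJ)/def2-SVP. The calculation gives a bond order of 0.22 for C1-O6 at the transition state and a bond order of 1.28 for C1-O5. As a share of the whole change, C1-O6 has made 10% of its change in bond order. For the charges, the starting minimum has O6 with a charge of -0.55 e at the reactant end of the path and C1 with a charge of 0.41 e. The saddle point has O6 with a charge of -0.51 e at the transition state and C1 with a charge of 0.49 e.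

Energies need their own convention: the level is ωB97M-V/def2-TZVP//B3LYP-D3(BJ)/def2-SVP in the gas phase and the energies are given in electronic energy, unless something else is named; a barrier is counted from the minimum at the reactant end of the path. The calculation gives a barrier of 17.7 kcal/mol in electronic energy above the minimum at the reactant end of the path at ωB97M-V/def2-TZVP//B3LYP-D3(BJ)/def2-SVP in the gas phase. For the whole step it gives a reaction energy of -11.0 kcal/mol in electronic energy between the minima at the two ends of the path at ωB97M-V/def2-TZVP//B3LYP-D3(BJ)/def2-SVP in the gas phase.

Item by item, then. On the height of the climb: the blind forecast of 24.0 kcal/mol for the barrier in electronic energy above the minimum at the reactant end of the path at ωB97M-V/def2-TZVP//B3LYP-D3(BJ)/def2-SVP in the gas phase came out 6.3 kcal/mol too high. On the forming bond: the blind forecast of 1.95 Å for C1-O6 at the transition state came out 0.10 Å too short, which counts as a hit. On where the saddle point lies along the path: the blind forecast that the transition state would be central does not hold: the transition state is early.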